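I start with what is drawn. The reactant is `C/[N:1]=[C:4](\O)[CH:3](O)[C:5]#N`. N1 carries a methyl group and is double-bonded to C4. C4 also holds a hydroxyl group and is joined to C3. C3 bears a hydrogen, a second hydroxyl group and the cyano carbon C5. The product is `C[N:1]([C:5]#N)/[C:4](O)=[CH:3]/O`. There the cyano group sits on N1.

I go through the bonds one at a time. C3-C5 breaks. N1-C5 forms. C4-N1 drops to a single bond. C3-C4 rises to a double bond. The whole cyano group moves from carbon to nitrogen, across C4. Both hydroxyl groups and the methyl group stay where they are.

I trace the atoms that take part: N1, C4, C3, C5. At the saddle point the reacting atoms form a ring of four atoms.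

Now I need an energy, and an energy needs a convention. I fix it once: the level is B3LYP-D3(BJ)/def2-SVP in the gas phase and the energies are given in electronic energy, unless something else is named; a barrier is counted from the minimum at the reactant end of the path. The saddle point and the minima on both sides were optimised at B3LYP-D3(BJ)/def2-SVP. Every other level is a single point on those structures.

My questions are these. How high is the barrier at the level of the geometry? What does each of the other levels give for the same saddle point? By how much does each differ from the geometry's own level, and in which direction?

I take the levels by name: the geometry's own level, then the related one in the same basis set, then the two in the other basis set. For the barriers, with the saddle point and the minima on both sides kept as optimised at B3LYP-D3(BJ)/def2-SVP, the barrier in electronic energy above the minimum at the reactant end of the path in the gas phase comes to 60.0 kcal/mol at B3LYP-D3(BJ)/def2-SVP, 60.2 kcal/mol at B3LYP/def2-SVP, 62.7 kcal/mol at M06-2X/def2-TZVP and 62.6 kcal/mol at ωB97M-V/def2-TZVP.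

The reaction energies get their own pass, in the same order. At the geometry's own level I find a 10.7 kcal/mol reaction energy in electronic energy between the minima at the two ends of the path at B3LYP-D3(BJ)/def2-SVP in the gas phase. The next level has an 11.0 kcal/mol reaction energy in electronic energy between the minima at the two ends of the path at B3LYP/def2-SVP//B3LYP-D3(BJ)/def2-SVP in the gas phase. Then comes a 10.8 kcal/mol reaction energy in electronic energy between the minima at the two ends of the path at M06-2X/def2-TZVP//B3LYP-D3(BJ)/def2-SVP in the gas phase. The fourth entry is a 13.0 kcal/mol reaction energy in electronic energy between the minima at the two ends of the path at ωB97M-V/def2-TZVP//B3LYP-D3(BJ)/def2-SVP in the gas phase.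

That leaves the shifts of the barrier against the geometry's own level. I keep the order of levels. For the nearest relative, going from B3LYP-D3(BJ)/def2-SVP to B3LYP/def2-SVP//B3LYP-D3(BJ)/def2-SVP, in electronic energy in the gas phase, moves the barrier, counted from the minimum at the reactant end of the path, by 0.2 kcal/mol, which counts as about the same. For the next one, going from B3LYP-D3(BJ)/def2-SVP to M06-2X/def2-TZVP//B3LYP-D3(BJ)/def2-SVP, in electronic energy in the gas phase, raises the barrier, counted from the minimum at the reactant end of the path, by 2.8 kcal/mol. And to close the series, going from B3LYP-D3(BJ)/def2-SVP to ωB97M-V/def2-TZVP//B3LYP-D3(BJ)/def2-SVP, in electronic energy in the gas phase, raises the barrier, counted from the minimum at the reactant end of the path, by 2.7 kcal/mol.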